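`C1COC([C:1]([CH2:6][O:5][CH:9]=[CH2:2])=[CH2:7])O1`

The ring in which the bonds change has six atoms, which run C2, C9, O5, C6, C1, C7 and take the shape of a chair at the transition state. In the reactant, `C1COC([C:1]([CH2:6][O:5][CH:9]=[CH2:2])=[CH2:7])O1`, these six atoms form an open chain whose two ends, C2 and C7, are terminal methylene carbons. C2 is doubly bonded to C9, which carries one hydrogen and is bonded to the ether oxygen O5. On its other side, O5 is bonded to the methylene carbon C6, and C6 is bonded to C1, which is doubly bonded to C7. The chain thus holds two carbon-carbon double bonds, separated by the oxygen and the methylene carbon. It carries one substituent, and that substituent stands on C1. The substituent is a dioxolane, a saturated ring of five atoms with three carbons and two oxygens. Its acetal carbon, which bears one hydrogen and both ring oxygens, is the atom attached to C1.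

In the reaction, the new bond C2-C7 forms between the chain ends and O5-C6 breaks in the same step. C9-O5 rises to a double bond and C6-C1 rises to a double bond, while C2-C9 and C1-C7 each drop to a single bond. The product is `C1COC([C:1](=[CH2:6])[CH2:7][CH2:2][CH:9]=[O:5])O1`, an open-chain aldehyde and an isomer of the reactant. C9 is now the aldehyde carbon, still with its hydrogen, and O5 is its carbonyl oxygen. From C9 the chain continues through the methylene carbons C2 and C7 to C1. C6 is now a terminal methylene carbon, doubly bonded to C1. The dioxolane stays on C1, its ring intact as drawn, so C1 in the product bears the ring, the aldehyde-bearing chain and the terminal methylene carbon.

This reaction's class has a card, which rests on 55 reactions of our own computing; each is, as drawn, a Claisen-type [3,3]-sigmatropic rearrangement of an allyl vinyl or allyl aryl ether, sulfide or amine, and has a path that joins its two ends; all of them are computed here along the path that passes through a chair-shaped saddle point, and start from a 5-substituted allyl vinyl ether. Energies are electronic energies at ωB97M-V/def2-TZVP//B3LYP-D3(BJ)/def2-SVP in the gas phase; a barrier counts from the minimum at the reactant end of the path. From 26.8 kcal/mol to 32.8 kcal/mol run the middle eight tenths of the card's barriers; the median of all is 30.3 kcal/mol. The card's test on itself: each member is left out in turn and given the median of the others; the mean absolute error is 1.9 kcal/mol, and 62% of the estimates lie within two kcal/mol. Left out in its turn, this reaction is given 30.3 kcal/mol. The calculation gives a barrier of 31.2 kcal/mol. This barrier lies inside the span in which eight of ten of the card's barriers lie. The estimate is 0.9 kcal/mol too low; this miss is smaller than the card's mean error, 1.9 kcal/mol. At the saddle point, C2-C7: between 2.24 Å and 2.38 Å in eight of ten of the card's reactions, 2.32 Å by the card's estimate, 2.35 Å in the calculation; O5-C6: between 1.82 Å and 1.93 Å in eight of ten of the card's reactions, 1.90 Å by the card's estimate, 1.91 Å in the calculation. Judged by how far the bond changes have come, the transition state is central.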